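The groups at the reacting atoms can be read from the reaction as drawn: `COC(=O)O[C@@H:9](C)[C:3](=O)[N:7]=[N+:8]=[N-:6]>>COC(=O)O[C@@H:9](C)[N:7]=[C:3]=O.[N:8]#[N:6]`. As drawn, from left to right, this step is a Curtius rearrangement.

The reactant, `COC(=O)O[C@@H:9](C)[C:3](=O)[N:7]=[N+:8]=[N-:6]`, is an acyl azide. Its carbonyl carbon, C3, carries three groups: the carbonyl oxygen, the azide chain through N7, and the carbon C9. C9 bears a hydrogen, a methyl group and an oxygen that links it to a methyl carbonate group, and it is drawn as a stereocentre. The azide chain runs from N7 through N8 to N6, with a formal positive charge on N8 and a formal negative charge on N6. N7 is joined to C3 by a single bond and to N8 by a double bond. The carbonate group stands one oxygen away from C9, holds none of the bonds that change, and is drawn alike on both sides of the arrow.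

Five bonds change among the labelled atoms. C9-C3 breaks, N7-N8 breaks, and C9-N7 forms as a new single bond. C3-N7 rises to a double bond, and N8-N6 rises to a triple bond.

The products are the isocyanate `COC(=O)O[C@@H:9](C)[N:7]=[C:3]=O` and dinitrogen, `[N:8]#[N:6]`. In the isocyanate, N7 bears C9, and C3 bears double bonds to N7 and to its oxygen. N8 and N6 leave as a neutral molecule with no formal charges. The written stereo mark at C9 is the same on both sides, with N7 standing in the place of C3.

Barriers from the reactant at its lowest located minimum, in electronic energy, in the gas phase, on geometries optimised at B3LYP-D3(BJ)/def2-SVP. At B3LYP-D3(BJ)/def2-SVP this step's barrier is 37.5 kcal/mol, at ωB97M-V/def2-TZVP 30.0 kcal/mol: a move by -7.5 kcal/mol. For that change the class's median is -8.0 kcal/mol over 203 steps computed alike; eight of ten lie between -9.1 kcal/mol and -7.2 kcal/mol; this step lies inside that span. The barrier at B3LYP-D3(BJ)/def2-SVP with the class's median added came within 1.1 kcal/mol of the barrier at ωB97M-V/def2-TZVP in eight of ten or more of these steps: allow for as much on a next step of the class. Held against this step: the sum, 29.5 kcal/mol, lies 0.5 kcal/mol from the barrier at ωB97M-V/def2-TZVP, 30.0 kcal/mol: inside the allowance.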